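The reactant `NNNO` is a chain of three nitrogen atoms that ends in a hydroxyl group. With labels it is `O[NH:4][NH:6][NH2:8]`. N4 carries the hydroxyl group and the hydrogen H4. N6 sits in the middle, bonded to N4 and to N8. N8 is the chain's free end and carries H8.

What must happen is read off the two sides of `O[NH:4][NH:6][NH2:8]>>[H][H].[H]/[N:8]=[NH+:6]\[N-:4]O`. The bond H8-H4 forms, and dihydrogen leaves. The bond N4-H4 breaks, and N8-H8 breaks as well. The reacting atoms H4, N4, N6, N8 and H8 make a ring of five atoms at the transition state. What remains is `[H]/[N:8]=[NH+:6]\[N-:4]O`, drawn with a negative formal charge on N4 and a positive one on N6.

What would one expect from the structures alone? The forecaster reasoned that the hydroxyl group on N4 makes H4 the protic partner, and that H8 must then leave N8 as the hydridic one. It thought that hydride departure from nitrogen is the costly part, so it expected the bond between the two hydrogens to be built up before N8-H8 had lengthened. The forecaster assumed a charge-separated product and a net loss in bonding, so the saddle point should lie late. The forecaster judged that dihydrogen loss through a small ring would carry a high barrier, and it expected the oxygen next to the anionic nitrogen to help only somewhat. It expected no intermediate and a path in one stage.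

Two conventions come before any number. On terms, by bond order is meant the Wiberg bond order in the IAO basis. On energies, energies are given in electronic energy at B3LYP-D3(BJ)/def2-SVP in the gas phase, unless something else is named, and a barrier is counted from the minimum at the reactant end of the path.

Where do the two hydrogens stand on the way up? The thing to look at is the distance between H8 and H4 beside the two bonds that hold them to nitrogen. The calculation gives this much: at 28% of the stretch of the path in which the bonds change the electronic energy at B3LYP-D3(BJ)/def2-SVP in the gas phase is 49.2 kcal/mol above the minimum at the reactant end of the path, with H8-H4 at 1.11 Å (bond order 0.34), N4-H4 at 1.42 Å (0.55), N8-H8 at 1.37 Å (0.57).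

How high is the top? The calculation gives a barrier of 51.5 kcal/mol in electronic energy above the minimum at the reactant end of the path at B3LYP-D3(BJ)/def2-SVP in the gas phase, and beside it a barrier of 60.7 kcal/mol in electronic energy above the minimum at the reactant end of the path at ωB97M-V/def2-TZVP//B3LYP-D3(BJ)/def2-SVP in the gas phase. On the height, the blind forecast of 60.0 kcal/mol for the barrier in electronic energy above the minimum at the reactant end of the path at B3LYP-D3(BJ)/def2-SVP in the gas phase came out 8.5 kcal/mol too high.

Where on the path does that top lie? In the calculation the transition state comes at 37% of the stretch of the path in which the bonds change. On its character, the blind forecast that the transition state would be late does not hold: judged by how far the bond changes have come, the transition state is central.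

Do the two bonds to nitrogen give way as a pair or in turn? According to the calculation, along the path N4-H4 and N8-H8 change together. For the new bond and its partner on N4, along the path N4-H4 and H8-H4 change together. On the sequence, the blind forecast that H8-H4 would change before N8-H8 along the path stays open: the calculation does not settle it.

Is there a pause anywhere between the two ends? On the shape of the path, the forecast that the path would run in one stage holds: the path runs in one stage.

What is left to look at is the product end, where dihydrogen and the nitrogen chain are two separate species. The calculation finds that at 100% of the stretch of the path in which the bonds change the electronic energy at B3LYP-D3(BJ)/def2-SVP in the gas phase is 31.3 kcal/mol above the minimum at the reactant end of the path, with H8-H4 at 0.76 Å (bond order 0.93), N4-H4 at 2.08 Å (0.05), N8-H8 at 2.12 Å (0.05).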